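Question: in the reaction `C[C@@H]1[C@@H](Sc2ccccc2)[C@@H:8]2[CH:2]=[N:3][C@H:6]1[N:4]=[N:1]2>>C[C@@H]1[C@@H](Sc2ccccc2)[CH:8]=[CH:2][N:3]=[CH:6]1.[N:1]#[N:4]`, which bonds change, what leaves, and how high is the barrier of this step?

Two bonds have to break, C8-N1 and N4-C6. None has to form between atoms that are unbonded in the reactant: what has to be made is extra bond order on bonds already present. N1-N4 is a double bond in the reactant and rises to a triple bond in `N#N`. C8-C2 rises to a double bond, and C6-N3 rises to a double bond. N3-C2 drops to a single bond.

The structure of the reactant shows how these changes belong to each other. In `C[C@@H]1[C@@H](Sc2ccccc2)[C@@H:8]2[CH:2]=[N:3][C@H:6]1[N:4]=[N:1]2`, C8 and C6 are the bridgeheads of a bicyclic skeleton, and three bridges of two atoms each link them. One bridge is N1 and N4, joined by a double bond. The second is C2 and N3, also joined by a double bond. The third is a pair of saturated carbons: the one bonded to C8 bears the phenylthio group, and the one bonded to C6 bears the methyl group. Any two of the bridges close a six-membered ring through the two bridgeheads.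

Breaking C8-N1 and N4-C6 takes the whole nitrogen bridge out as one molecule. Left behind is `C[C@@H]1[C@@H](Sc2ccccc2)[CH:8]=[CH:2][N:3]=[CH:6]1`, a single six-membered ring that keeps the methyl and phenylthio groups on its two saturated carbons. C8 and C6 each give up a bond to nitrogen and each receive a double bond in exchange: C8 to C2, and C6 to N3. N3 therefore holds its double bond on the other side in the product.

How high is the barrier to this loss of dinitrogen?

Energies are electronic, at B3LYP-D3(BJ)/def2-SVP; the barrier is counted from the minimum at the reactant end of the path; each number in a solvent rests on single points at the gas-phase geometries and is set against the gas phase; 0.5 kcal/mol or less counts as about the same.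

For this step the calculation gives a barrier of 7.1 kcal/mol in the gas phase.

For acetonitrile, the conductor-like model raises the barrier by 1.9 kcal/mol; SMD raises it by 2.4 kcal/mol.

For toluene, the conductor-like model raises the barrier by 1.1 kcal/mol; SMD raises it by 1.2 kcal/mol.

In the conductor-like model the barrier comes out 0.8 kcal/mol higher in acetonitrile than in toluene.

Charges are IAO charges.

The labelled atoms are N1 and N4 of the nitrogen bridge, the bridgeheads C8 and C6, and C2 and N3 of the carbon-nitrogen bridge; at them C8-N1 and N4-C6 break, N1-N4 rises to a triple bond, C8-C2 and C6-N3 rise to double bonds, and N3-C2 drops to a single bond.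

Signs aside, the labelled atoms bear about as much charge at the transition state as at the reactant end of the path.

Of every 100 steps computed alike whose labelled atoms bear about as much charge, signs aside, at the transition state, acetonitrile in the conductor-like model lowers the barrier in 47, leaves it about the same in 35 and raises it in 18: this step is one of the 18 with the higher barrier; in SMD acetonitrile raises this step's barrier.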